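To the forecaster, the two drawn double bonds should join side by side into a ring of four atoms containing one oxygen and one nitrogen. The structures themselves say this much: partner A is `[O:8]=[C:9](O)O`, which bears O8 and C9, and partner B is `[NH:2]=[C:1](N)N`, which bears C1 and N2. In the product `N[C:1]1(N)[NH:2][C:9](O)(O)[O:8]1` the new bond C9-N2 forms and the new bond O8-C1 forms. Both ring carbons then carry four single bonds, each to heteroatoms only.

The forecaster reasoned that N2 would be a good nucleophile, since the two amino groups on C1 should push electron density toward it. It reasoned that C9 should be electrophilic, though the two hydroxyl groups were expected to damp this by donation. The nitrogen-carbon contact was expected to be close to its final length at the saddle point, while the oxygen-carbon contact was expected to be still long. The forecaster thought that the oxygen would take up negative charge and would then close onto the guanidine carbon. As to energy, the forecaster argued that two pi bonds would be given up for two sigma bonds in a small ring with no conjugative gain. The product should therefore lie near or above the separated molecules, and the forecaster inferred that the transition state would be late. With no catalyst at hand, the closure was expected to cost a high barrier.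

The optimised saddle point has the reacting atoms in a ring of four and carries a single imaginary frequency of 256i cm-1. For the nitrogen-carbon contact it shows a C9-N2 distance of 1.50 Å at the transition state, to be set beside a C9-N2 distance of 1.45 Å at the product end of the path. On this distance, the blind forecast of 1.70 Å for C9-N2 at the transition state is 0.20 Å longer than the calculated value. The second contact of the ring stands at an O8-C1 distance of 2.13 Å, and the finished ring has an O8-C1 distance of 1.50 Å at the product end of the path. The blind forecast of 2.05 Å for O8-C1 at the transition state is 0.08 Å shorter than the calculated value and counts as a hit.

How far each bond has come is a matter of bond orders; the charges are IAO charges and the bond orders are of Wiberg's kind, in the IAO basis, at B3LYP-D3(BJ)/def2-SVP. By this count C9-N2 has covered 87% of the way to its product bond order at the transition state, and O8-C1 has covered 26% of the way to its product bond order. The motion along the imaginary mode is divided accordingly: O8-C1 makes up 95% of the stretching of the two forming bonds in the imaginary mode. Electron density has moved between the molecules as well, for partner A has taken up 0.52 e of charge at the transition state. The oxygen of the ring carries a charge of -0.54 e on O8 at the reactant end of the path and a charge of -0.71 e on O8 at the transition state. Over both contacts, on average the two forming bonds stand at 57% of their change in bond order. Regarding the place of the saddle point on the path, the blind forecast that the transition state would be late does not hold: the saddle point is central.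

What remains is the height of the climb, and here a convention is needed: energies are given in electronic energy at M06-2X/def2-TZVP//B3LYP-D3(BJ)/def2-SVP in the gas phase, unless something else is named, and a barrier is counted from the separated molecules. Bending the two molecules into the shapes they have at the saddle point has its price, and the 58.7 kcal/mol of electronic energy to distort partner A, the 26.4 kcal/mol of electronic energy to distort partner B and the electronic interaction energy of -57.4 kcal/mol between them add up to the barrier of 27.7 kcal/mol in electronic energy above the separated molecules at B3LYP-D3(BJ)/def2-SVP in the gas phase. With the energy evaluated on the same geometry, the calculation arrives at a barrier of 31.6 kcal/mol in electronic energy above the separated molecules at M06-2X/def2-TZVP//B3LYP-D3(BJ)/def2-SVP in the gas phase. Against this value, the blind forecast of 40.0 kcal/mol for the barrier in electronic energy above the separated molecules at M06-2X/def2-TZVP//B3LYP-D3(BJ)/def2-SVP in the gas phase lies 8.4 kcal/mol over the calculated value.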